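Start with the bonds that have to be made and broken in this reaction: `C[C:8](=[O:1])[O:6][CH2:5][C@H:3](C)C(F)(F)F>>C[C:8]([OH:1])=[O:6].C[C:3](C(F)(F)F)=[CH2:5]`. As drawn, from left to right, this step is an ester pyrolysis (syn elimination of an acid from a carboxylic or carbonic ester).

Which bonds are they, by label? H3-O1 has to be made, and two bonds have to be broken, H3-C3 and C5-O6. You can see that all three involve atoms of one molecule, so let us read that molecule with care.

What do you have on the left? An acetate ester. C8 carries a methyl group, the carbonyl oxygen O1 and the ester oxygen O6. O6 is bonded to C5, a methylene carbon, and C5 is bonded to C3. And what sits on C3? Four different things: C5, a methyl group, a trifluoromethyl group and the hydrogen H3. C3 is therefore a stereocentre, and the reactant is drawn as one enantiomer.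

Which atoms take part? At the saddle point the reacting atoms form a ring of six atoms: H3, O1, C8, O6, C5 and C3.

What do you have on the right? Two molecules. O6-C8 rises to a double bond and C8-O1 drops to a single bond. With the former H3 on O1, that unit is acetic acid, `CC(=O)O`. C3-C5 rises to a double bond, which gives the alkene `[CH2:5]=[C:3](C)C(F)(F)F`. Its C5 is a terminal methylene end, its C3 bears the methyl and trifluoromethyl groups, and the stereocentre is gone.

Electronic energies in the gas phase, barriers from the reactant at its lowest located minimum; both levels on geometries from B3LYP-D3(BJ)/def2-SVP. This step's barrier reads 47.7 kcal/mol at B3LYP-D3(BJ)/def2-SVP and 51.2 kcal/mol at ωB97M-V/def2-TZVP, a move by +3.5 kcal/mol. The 48 steps of its class computed alike show +4.1 kcal/mol in the median for that change, eight of ten between +3.5 kcal/mol and +5.9 kcal/mol: this step lies at the lower edge of that span. Add the class's median to a barrier at B3LYP-D3(BJ)/def2-SVP: in eight of ten or more of these steps the sum lay within 1.8 kcal/mol of the barrier at ωB97M-V/def2-TZVP; on a next step of the class allow for as much. This step's own sum, 51.8 kcal/mol, misses its barrier at ωB97M-V/def2-TZVP by 0.6 kcal/mol: within the allowance.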